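`CC(C)C[CH2:9][C:3]Cl`

C3 is the carbene carbon: it carries a chlorine atom and has one carbon neighbour, C9. C9 is a methylene carbon that bears H9, a second hydrogen and a branched alkyl chain ending in two methyl groups. The step as drawn is `CC(C)C[CH2:9][C:3]Cl>>CC(C)C/[CH:9]=[CH:3]/Cl`. As drawn, from left to right, this step is a 1,2-shift of hydrogen in a singlet carbene. Reading the two sides against each other, H9 passes from C9 to C3: the H9-C9 bond breaks and the H9-C3 bond forms. C9-C3 rises to a double bond, and the chlorine stays on C3.

The saddle point and the minima on both sides were optimised at B3LYP-D3(BJ)/def2-SVP, and each other level named below is a single point on those structures. Two questions are open. How high is the barrier for this step, and what is its reaction energy? And how far do those numbers differ from one level to the next?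

Unless something else is named, an energy here is an electronic energy at B3LYP-D3(BJ)/def2-SVP in the gas phase and a barrier is counted from the reactant at its lowest located minimum. For the step drawn above, the calculation gives a barrier of 9.6 kcal/mol in electronic energy above the reactant at its lowest located minimum at B3LYP-D3(BJ)/def2-SVP in the gas phase. Between the carbene and the chloroalkene, the same level yields a reaction energy that comes to -61.3 kcal/mol in electronic energy between the reactant and the product, each at its lowest located minimum at B3LYP-D3(BJ)/def2-SVP in the gas phase.

The first single point uses B3LYP/def2-SVP. For the step of H9 from C9 to C3, this single point yields a barrier of 7.9 kcal/mol in electronic energy above the reactant at its lowest located minimum at B3LYP/def2-SVP//B3LYP-D3(BJ)/def2-SVP in the gas phase. Its counterpart for the two end points is a reaction energy that comes to -62.6 kcal/mol in electronic energy between the reactant and the product, each at its lowest located minimum at B3LYP/def2-SVP//B3LYP-D3(BJ)/def2-SVP in the gas phase. With B3LYP-D3(BJ)/def2-SVP as the reference, B3LYP/def2-SVP//B3LYP-D3(BJ)/def2-SVP gives a barrier, counted from the reactant at its lowest located minimum, that is 1.7 kcal/mol lower, in electronic energy in the gas phase.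

A second functional enters with M06-2X/6-31G(d). The saddle point then stands at a barrier of 8.7 kcal/mol in electronic energy above the reactant at its lowest located minimum at M06-2X/6-31G(d)//B3LYP-D3(BJ)/def2-SVP in the gas phase. The two end points are separated by a reaction energy that comes to -62.7 kcal/mol in electronic energy between the reactant and the product, each at its lowest located minimum at M06-2X/6-31G(d)//B3LYP-D3(BJ)/def2-SVP in the gas phase. With B3LYP-D3(BJ)/def2-SVP as the reference, M06-2X/6-31G(d)//B3LYP-D3(BJ)/def2-SVP moves the barrier, counted from the reactant at its lowest located minimum, by no more than 0.9 kcal/mol, in electronic energy in the gas phase: the two values count as about the same.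

Between that level and M06-2X/def2-TZVP, the basis set is what is exchanged. What is the barrier now? The answer from the calculation is a barrier of 7.3 kcal/mol in electronic energy above the reactant at its lowest located minimum at M06-2X/def2-TZVP//B3LYP-D3(BJ)/def2-SVP in the gas phase. The end points come with a reaction energy that comes to -61.4 kcal/mol in electronic energy between the reactant and the product, each at its lowest located minimum at M06-2X/def2-TZVP//B3LYP-D3(BJ)/def2-SVP in the gas phase. With B3LYP-D3(BJ)/def2-SVP as the reference, M06-2X/def2-TZVP//B3LYP-D3(BJ)/def2-SVP gives a barrier, counted from the reactant at its lowest located minimum, that is 2.3 kcal/mol lower, in electronic energy in the gas phase.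

The last level keeps that basis set and has a different functional. Its single points place the saddle point at a barrier of 6.6 kcal/mol in electronic energy above the reactant at its lowest located minimum at PBE0-D3(BJ)/def2-TZVP//B3LYP-D3(BJ)/def2-SVP in the gas phase. For carbene and chloroalkene they return a reaction energy that comes to -61.7 kcal/mol in electronic energy between the reactant and the product, each at its lowest located minimum at PBE0-D3(BJ)/def2-TZVP//B3LYP-D3(BJ)/def2-SVP in the gas phase. With B3LYP-D3(BJ)/def2-SVP as the reference, PBE0-D3(BJ)/def2-TZVP//B3LYP-D3(BJ)/def2-SVP gives a barrier, counted from the reactant at its lowest located minimum, that is 3.0 kcal/mol lower, in electronic energy in the gas phase.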